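Question: how does `CN(C#N)CON` split into `CON` and `C=NC#N` in a single step, in what sequence do its bonds change, and how high is the barrier?

Start with what the drawn structures show. In the labelled reactant `N#C[N:9]([CH3:4])[CH2:1][O:2]N` the nitrogen N9 carries three groups: a cyano group, the methyl carbon C4 and the methylene carbon C1. C1 is bonded on its other side to the oxygen O2, and O2 bears an amino group. The products are `N[O:2][CH3:4]` and `N#C[N:9]=[CH2:1]`. The methyl group has to move from nitrogen to oxygen. C4-O2 forms, C4-N9 breaks, O2-C1 breaks, and C1-N9 rises to a double bond. The reacting atoms C4, N9, C1 and O2 form a ring of four atoms at the transition state.

What would one expect from these structures alone? The forecaster reasoned that the amino group on O2 makes O2-C1 weak and polar, so that this bond should stretch first. It reasoned that the oxygen would then take up negative charge and pull the methyl group off N9. The breaking of C4-N9 was therefore expected to come after the stretching of O2-C1. The forecaster inferred that a stretch followed by a separate methyl transfer would give the path two recognisable stages. It thought that the methyl transfer should stand midway at the saddle point, which would make the transition state central. For the barrier, the forecaster argued that a four-centre shift of an alkyl group should be costly, and it guessed a value on that ground and on the weak donation it assumed for a nitrogen bearing a cyano group.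

Now follow the path from the reactant end. Two conventions are needed: unless something else is named, an energy here is an electronic energy at B3LYP-D3(BJ)/def2-SVP in the gas phase, and a barrier is counted from the minimum at the reactant end of the path, and the bond orders are of Wiberg's kind, in the IAO basis. The thing to look at near the start is where the methyl carbon stands between its two partners: at 1% of the stretch of the path in which the bonds change the electronic energy at B3LYP-D3(BJ)/def2-SVP in the gas phase is 37.7 kcal/mol above the minimum at the reactant end of the path, with C4-O2 at 2.37 Å (bond order 0.03), C4-N9 at 1.79 Å (0.84), O2-C1 at 1.41 Å (0.95).

Where does the top of the path lie? The calculation finds that the transition state lies at 38% of the stretch of the path in which the bonds change. The climb to it is a barrier in electronic energy above the minimum at the reactant end of the path at B3LYP-D3(BJ)/def2-SVP in the gas phase that comes to 72.1 kcal/mol. A second level on the same geometries yields a barrier in electronic energy above the minimum at the reactant end of the path at ωB97M-V/def2-TZVP//B3LYP-D3(BJ)/def2-SVP in the gas phase that comes to 76.5 kcal/mol. On the height, the blind forecast of 42.0 kcal/mol for the barrier in electronic energy above the minimum at the reactant end of the path at B3LYP-D3(BJ)/def2-SVP in the gas phase was 30.1 kcal/mol too low. The blind forecast that the transition state would be central does not hold: judged by how far the bond changes have come, the transition state is early.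

Which bond has come how far at the saddle point? In the optimised structure at the transition state, C4-N9 is further along than O2-C1. Along the whole stretch C4-N9 is half changed at 31% of the stretch of the path in which the bonds change, whereas O2-C1 is half changed at 65% of that stretch. As to the sequence, the blind forecast that O2-C1 would change before C4-N9 along the path does not hold: along the path C4-N9 changes before O2-C1.

Beyond the top, the thing to look at is the link between the oxygen and the methylene carbon, and what remains between the methyl carbon and N9: at 75% of the stretch of the path in which the bonds change the electronic energy at B3LYP-D3(BJ)/def2-SVP in the gas phase is 41.6 kcal/mol above the minimum at the reactant end of the path, with C4-O2 at 1.51 Å (bond order 0.87), C4-N9 at 2.57 Å (0.02), O2-C1 at 1.77 Å (0.39).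

Concerning the shape of the path as a whole, the blind forecast that the path would run in two stages does not hold: the path runs in one stage.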